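`CC[C:8]#[C:3][CH2:5][O:1][S:4]Cc1ccccc1`

Let us look at what is drawn on the board. An ethyl group sits on the alkyne carbon C8, and the other alkyne carbon C3 carries the methylene carbon C5. That methylene carbon is bonded to O1, O1 is bonded to S4, and S4 bears a benzyl group. The reaction as drawn is `CC[C:8]#[C:3][CH2:5][O:1][S:4]Cc1ccccc1>>CC[C:8](=[C:3]=[CH2:5])[S@:4](Cc1ccccc1)=[O:1]`. As drawn, from left to right, this step is a [2,3]-sigmatropic rearrangement of a propargylic sulfenate to an allenyl sulfoxide.

Reading the two sides against each other, we see that C8-S4 forms and C5-O1 breaks. The chain that reacts runs C8, C3, C5, O1, S4, so its two ends, C8 and S4, are the atoms that join. On the right side, C8 carries the ethyl group and S4, C3 has double bonds to both C8 and C5, and S4 has a double bond to O1. At the transition state the reacting atoms form a ring of five atoms.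

What would we say from these structures alone? The forecaster reasoned that all the electron motion could run in one cyclic array. It concluded that no charged or radical intermediate was plausible. The path would then run in one stage through a single transition state. The forecaster judged the driving force to be large, and it reasoned that a strongly exothermic step should have an early transition state. The cyclic arrangement should keep the two bond changes together. The forecaster expected a barrier below that of a shift within a carbon framework.

Now we walk the path. What follows is electronic energy at B3LYP-D3(BJ)/def2-SVP in the gas phase wherever nothing else is named, with each barrier counted from the minimum at the reactant end of the path. By bond order is meant the Wiberg bond order in the IAO basis. The two bonds to watch are C8-S4 and C5-O1. 2% into the stretch of the path in which the bonds change, the electronic energy at B3LYP-D3(BJ)/def2-SVP in the gas phase stands at 9.6 kcal/mol above the minimum at the reactant end of the path; C8-S4 is 2.87 Å long (bond order 0.04), C5-O1 is 1.48 Å long (0.88).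

Where does the transition state lie? The transition state comes at 44% of the stretch of the path in which the bonds change. The blind forecast that the transition state would be early does not hold: the two forming and breaking bonds have made 49% of their change in bond order at the transition state, on average: by that measure (under 40% early, over 60% late) it is central; where it lies on the way, in per cent of the stretch, is another measure.

How high is that saddle point? The calculation gives a barrier in electronic energy above the minimum at the reactant end of the path at ωB97M-V/def2-TZVP//B3LYP-D3(BJ)/def2-SVP in the gas phase that comes to 23.4 kcal/mol. Beside it stands a barrier in electronic energy above the minimum at the reactant end of the path at B3LYP-D3(BJ)/def2-SVP in the gas phase that comes to 20.4 kcal/mol. The blind forecast of 17.0 kcal/mol for the barrier in electronic energy above the minimum at the reactant end of the path at B3LYP-D3(BJ)/def2-SVP in the gas phase came out 3.4 kcal/mol too low.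

Do C5-O1 and C8-S4 change together or one after the other? The blind forecast that the two bonds would change together along the path has the numbers leaning against it: the bond orders put the breaking of C5-O1 ahead of the forming of C8-S4, though not by enough on every measure for a firm call.

Now we look again at C8-S4 and C5-O1. 50% into the stretch of the path in which the bonds change, the electronic energy at B3LYP-D3(BJ)/def2-SVP in the gas phase stands at 20.1 kcal/mol above the minimum at the reactant end of the path; C8-S4 is 2.29 Å long (bond order 0.43), C5-O1 is 2.03 Å long (0.36). The point at 50% of that stretch is not the path's end: its energy stands 16.1 kcal/mol above the minimum at the product end of the path. The step as a whole comes with a reaction energy in electronic energy between the minima at the two ends of the path at B3LYP-D3(BJ)/def2-SVP in the gas phase that comes to 4.0 kcal/mol.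

And the shape of the path? The blind forecast that the path would run in one stage holds: along the path the bonds change in one stage. The def2-SVP basis is too small for the bonds of oxidised sulfur. With the geometries unchanged, a better level, ωB97M-V/def2-TZVP, gives this step a reaction energy of -2.6 kcal/mol. Whether the step is uphill or downhill therefore depends on the level.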